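A: The forecaster saw the structures, the bonds that change, the level and the medium. It saw no number from the calculation, neither an energy nor a length.

B: Then start with the structures. What was on the page?

A: This step: `O=[N+]([O-])c1cc[c:2]([C:4](=[O:9])[N-:7][Cl:1])cc1>>O=[N+]([O-])c1cc[c:2]([N:7]=[C:4]=[O:9])cc1.[Cl-:1]`

B: And what is it called?

A: The step drawn here, read from left to right, is a Hofmann rearrangement of an N-haloamide anion to an isocyanate and a halide ion.

B: Read the left side for me.

A: The ring carbon C2 carries the carbonyl carbon C4, and a nitro group stands across the ring from C2. C4 carries O9 and N7, and N7 carries Cl1 and a formal negative charge. On the right side, N7 sits on the ring and Cl1 has gone as chloride. So C2-N7 forms, while C2-C4 and N7-Cl1 break, and C4-N7 rises to a double bond.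

B: How did the forecaster picture the motion?

A: The forecaster reasoned that the nitrogen lone pair would push chloride out. It expected the aryl ring to slide across with its bonding pair and fill the vacancy at an electron-poor nitrogen.

B: What would that mean for the barrier?

A: The forecaster reasoned that the nitro group would make this ring a poorer migrating group and that it should raise the barrier. The forecaster argued that the continuum should stabilise the developing chloride charge and that this should keep the barrier in check. It guessed a value from those two arguments.

B: And the geometry of the saddle point?

A: The forecaster expected C2-C4 to be well stretched but unbroken, because the ring would have to stretch far before it could stabilise the nitrogen. It expected N7-Cl1 to be clearly elongated as well. The forecaster reasoned that bond breaking and bond forming would be balanced and that charge would still be shared between the nitrogen and the chloride. It concluded that the transition state would be central.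

B: Now the calculation. How high is the climb?

A: Energies are given in electronic energy at ωB97M-V/def2-TZVP//B3LYP-D3(BJ)/ma-def2-SVP (with p functions on hydrogen) in a conductor-like polarizable continuum model of water, unless something else is named, and a barrier is counted from the minimum at the reactant end of the path; the geometries were optimised in that medium too. For this step the calculation gives a 24.5 kcal/mol barrier in electronic energy above the minimum at the reactant end of the path at ωB97M-V/def2-TZVP//B3LYP-D3(BJ)/ma-def2-SVP (with p functions on hydrogen) in a conductor-like polarizable continuum model of water. The blind forecast of 24.0 kcal/mol for the barrier in electronic energy above the minimum at the reactant end of the path at ωB97M-V/def2-TZVP//B3LYP-D3(BJ)/ma-def2-SVP (with p functions on hydrogen) in a conductor-like polarizable continuum model of water lies 0.5 kcal/mol under the calculated value and counts as a hit.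

B: And the energy change over the whole step?

A: The step carries a -37.5 kcal/mol reaction energy in electronic energy between the minima at the two ends of the path at ωB97M-V/def2-TZVP//B3LYP-D3(BJ)/ma-def2-SVP (with p functions on hydrogen) in a conductor-like polarizable continuum model of water.

B: What sort of saddle point is it?

A: It has a single imaginary frequency of 499i cm-1, and the path has a single stage. In that mode, C2-N7 makes up 46% of the stretching of the three forming and breaking bonds in the imaginary mode, and N7-Cl1 makes up 45% of the stretching of the three forming and breaking bonds in the imaginary mode. C2-C4 makes up 9% of the stretching of the three forming and breaking bonds in the imaginary mode.

B: Take the bond to the carbonyl carbon.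

A: The optimised structures have C2-C4 at 1.52 Å at the reactant end of the path and C2-C4 at 1.63 Å at the transition state. The forecast of 1.95 Å for C2-C4 is 0.32 Å longer than the calculated value.

B: The bond to chlorine?

A: Here the geometries show N7-Cl1 at 1.78 Å at the reactant end of the path and N7-Cl1 at 2.41 Å at the transition state. The forecast of 2.30 Å for N7-Cl1 is 0.11 Å shorter than the calculated value and counts as a hit.

B: And the bond that the ring is heading for?

A: The path has C2-N7 at 1.92 Å and C2-N7 at 1.38 Å at the product end of the path.

B: Then the bonding itself. On what scale?

A: The bond orders are of Wiberg's kind, in the IAO basis and the charges are IAO charges, at B3LYP-D3(BJ)/ma-def2-SVP (with p functions on hydrogen). The saddle point carries a bond order of 0.35 for C2-N7 at the transition state, a bond order of 0.64 for C2-C4 and a bond order of 0.32 for N7-Cl1. The bond order of C2-C4 at the transition state, 0.64, is larger than that of N7-Cl1, 0.32. Around C4 the structure has a bond order of 1.65 for C4-N7 at the transition state and a bond order of 1.60 for O9-C4.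

B: What of the charges on the two atoms of the breaking bond?

A: The calculation assigns Cl1 with a charge of -0.09 e at the reactant end of the path and Cl1 with a charge of -0.70 e at the transition state. For the nitrogen it assigns N7 with a charge of -0.53 e at the reactant end of the path and N7 with a charge of -0.33 e at the transition state.

B: How far has each bond come?

A: N7-Cl1 has covered 66% of the way to its product bond order, while C2-C4 has covered 33% of the way to its product bond order. C2-N7 has covered 31% of the way to its product bond order. On average the three forming and breaking bonds stand at 44% of their change in bond order. The blind forecast that the transition state would be central holds: the transition state is central.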